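The forecaster saw the drawn step, the bonds that change, the level and the medium, but no number of the calculation. The step as drawn is `Fc1ccccc1/[C:4]([CH3:7])=[CH:6]/[CH:3]=[O:1]>>Fc1ccccc1[C:4](=[CH2:7])/[CH:6]=[CH:3]\[OH:1]`. As drawn, from left to right, this step is a [1,5] sigmatropic shift of hydrogen from a methyl group, cis to the carbonyl group, to the oxygen of an enone or enal, giving a dienol. Reading the left side, C4 carries the fluorophenyl ring and the methyl carbon C7, and C4 is doubly bonded to C6. C6 is joined to C3, the carbonyl carbon, and C3 is doubly bonded to O1. On the right side, H7 has left C7 and sits on O1. The H7-C7 bond breaks and H7-O1 forms. C7-C4 and C6-C3 each rise to a double bond; C4-C6 and C3-O1 each drop to a single bond.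

The forecaster reasoned that the step trades a carbonyl group and a methyl group for an enol hydroxyl group and an extra carbon-carbon double bond. The product should lie well above the reactant, even with the new dienol conjugated to the fluorophenyl ring. The forecaster assumed that an uncatalysed concerted shift starts from a barrier of its own, and it reasoned that the energy gap between the two sides would push that barrier above the one of a degenerate shift. For the same reason the transition state was expected to be late, with the hydrogen already well on its way to oxygen. The forecaster pictured H7-C7 as clearly stretched from its normal value. H7-O1 should be still long yet approaching a normal hydroxyl distance.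

Energies are given in electronic energy at ωB97M-V/def2-TZVP//B3LYP-D3(BJ)/def2-SVP in the gas phase and a barrier is counted from the minimum at the reactant end of the path, unless something else is named. The calculation gives an 8.6 kcal/mol reaction energy in electronic energy between the minima at the two ends of the path at ωB97M-V/def2-TZVP//B3LYP-D3(BJ)/def2-SVP in the gas phase. The climb comes out as a barrier of 29.4 kcal/mol in electronic energy above the minimum at the reactant end of the path at ωB97M-V/def2-TZVP//B3LYP-D3(BJ)/def2-SVP in the gas phase. The blind forecast of 39.0 kcal/mol for the barrier in electronic energy above the minimum at the reactant end of the path at ωB97M-V/def2-TZVP//B3LYP-D3(BJ)/def2-SVP in the gas phase came out 9.6 kcal/mol too high.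

Now the geometry of the moving hydrogen. The two bonds to H7 have their reference values in H7-C7 measuring 1.10 Å at the reactant end of the path and H7-O1 measuring 0.97 Å at the product end of the path. The optimised saddle point has H7-C7 measuring 1.40 Å at the transition state. The forecast of 1.40 Å for H7-C7 came out exactly right, which counts as a hit. On the oxygen side the same structure has H7-O1 measuring 1.25 Å. The forecast of 1.22 Å for H7-O1 came out 0.03 Å too short, which counts as a hit.

The bond orders are of Wiberg's kind, in the IAO basis and the charges are IAO charges, at B3LYP-D3(BJ)/def2-SVP. For the moving hydrogen the calculation assigns a charge of 0.17 e on H7 at the reactant end of the path and a charge of 0.26 e on H7 at the transition state. The carbon it leaves shows a charge of -0.40 e on C7 at the reactant end of the path and a charge of -0.44 e on C7 at the transition state. The oxygen it reaches shows a charge of -0.40 e on O1 at the reactant end of the path and a charge of -0.41 e on O1 at the transition state.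

The bonds to H7 appear at the saddle point as H7-O1 with a bond order of 0.42 and H7-C7 with a bond order of 0.43. Along the heavy-atom chain stand C7-C4 with a bond order of 1.37 and C6-C3 with a bond order of 1.42. The remaining bonds of that chain show C4-C6 with a bond order of 1.33 and C3-O1 with a bond order of 1.43. H7-O1 has covered 51% of the way to its product bond order, and H7-C7 has covered 56% of the way to its product bond order. At the transition state, H7-C7 and H7-O1 are about equally far along. On average the two forming and breaking bonds stand at 53% of their change in bond order at the transition state, beside a synchronicity of 0.96 at the transition state. The path runs in one stage. On where the saddle point stands along that path, the blind forecast that the transition state would be late does not hold: the saddle point is central.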